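`C[C:2](c1nc2ncccc2o1)=[O:3].[IrH+:4]<-1<-2<-3<-4<-5(<-[c-]6(C)[c]1(C)[c]4(C)[c]3(C)[c]26C)[N:1](CC[NH2:6]5)S(=O)(C)=O`

Start with what stays put: the ring ligand with its methyl groups on Ir4, the methanesulfonyl group on N1, the carbon chain from N1 to N6, and the oxazole fused to a pyridine on C2 all come through this step untouched. Here it is, a methyl ketone meeting an iridium hydride catalyst:

`C[C:2](c1nc2ncccc2o1)=[O:3].[IrH+:4]<-1<-2<-3<-4<-5(<-[c-]6(C)[c]1(C)[c]4(C)[c]3(C)[c]26C)[N:1](CC[NH2:6]5)S(=O)(C)=O>>C[C@@H:2](c1nc2ncccc2o1)[OH:3].[Ir+:4]<-1<-2<-3<-45([N:1](CC[NH:6]5)S(=O)(C)=O)<-[c-]5(C)[c]4([c]1([c]3(C)[c]25C)C)C`

The step is the reduction of a carbonyl group by an iridium hydride and the amine bound beside it. An arrow in the drawing marks a ligand atom that lends electrons to the metal, and neighbouring carbons with arrows are held side-on as one unit. The neural network potential OrbMol v2 provided both energies and geometries. At the start Ir4 bears pentamethylcyclopentadienyl and a mesylated ethylenediamine. H4 sits on Ir4, H6 sits on N6, and O3 sits on C2 beside a methyl group, while the carbon chain closes a chelate ring from N1 to N6 through Ir4. The whole is neutral, as the charges drawn on the metal and on its ring cancel, and the two molecules form one complex at the start and at the end. As drawn, C2-H4 and O3-H6 form while Ir4-H4 and N6-H6 break. The end holds an alcohol, with a drawn handedness at C2, beside an iridium amido complex. The aromatic ring on C2 faces the ring ligand of Ir4, and the opposite arrangement was not computed.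

The forecaster had the structures, the type of step, the method and a remark on the start, but no number. The forecaster took the hydride as fairly electron-rich, thanks to the ring ligand, and reasoned that the sulfonyl group on N1 made H6 on N6 more acidic and helped support the amido product. It judged C2 strongly electrophilic, as the fused rings pulled electrons away through their imine-like carbon and ring oxygen. It pictured the start as a hydrogen-bonded complex with O3 held by H6, and counted on a stacking or carbon-hydrogen contact between the aromatic ring and the ring ligand at the saddle point. It then pictured one concerted but uneven motion, with H4 reaching C2 first and H6 staying mostly on N6 until late. The forecaster reasoned that an activated ketone pointed to a low barrier and an early saddle point, with C2-H4 still long and Ir4-H4 stretched only a little. The end was judged mildly downhill, as the electron-poor ketone was a good acceptor and the alcohol could stay hydrogen-bonded to the amido complex.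

OrbMol v2 aims to copy ωB97M-V/def2-TZVPD, and a small network taught at this level on like steps corrected its electronic energies. Now the energy profile. Gas-phase electronic energy is meant, counted from the first minimum. The step has to clear a 16.5 kcal/mol barrier. The start is one located arrangement of the partners, in one conformer, which need not be the lowest. For the barrier the guess stood at 7.0 kcal/mol, 9.5 kcal/mol too low. The end lies 1.1 kcal/mol above the start, and the alcohol complex faces a return barrier of 15.4 kcal/mol. The guess of -6.0 kcal/mol for end minus start came out 7.1 kcal/mol too low. Zero-point energy is left out of the electronic energies.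

Take the hydride first. The hydride still bridges metal and carbon at the saddle point, nearer to carbon, while the proton is on the move, and the angle Ir4-H4-C2 is 152° at the saddle. In the reactant form Ir4-H4 is 1.61 Å, at the transition state 1.93 Å; the guess for Ir4-H4 at the saddle, 1.69 Å, was 0.24 Å too short. C2-H4 passes from 1.23 Å in the transition state to 1.10 Å in the product form; the guess for C2-H4 at the saddle, 1.62 Å, lay 0.39 Å too long. Then the proton. In the reactant form N6-H6 is 1.02 Å, at the transition state 1.12 Å, and in the product form O3-H6 stands at 0.99 Å. The saddle-point length of O3-H6 is left out, as the method fixes it less well. In the reactant form O3-C2 is 1.21 Å, at the saddle point 1.31 Å, in the product form 1.40 Å. Last, the frame around the metal. Ir4-N6 measures 2.10 Å in the transition structure, against 2.15 Å in the reactant form and 1.98 Å in the product form, and Ir4-N1 runs from 2.12 Å in the reactant form to 2.07 Å at the transition state and to 2.01 Å in the product form.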